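`COC(=O)[c:9]1c(=O)o[cH:2][cH:3][cH:4]1.C[CH:6]=[CH2:5]`

Start with the carbons that have to react. On the pyrone ring, C9 carries the methyl ester group and stands next to the ring carbonyl; C2 carries one hydrogen and is bonded to the ring oxygen. On propene, C6 carries the methyl group and C5 is the methylene end. The step as drawn: `COC(=O)[c:9]1c(=O)o[cH:2][cH:3][cH:4]1.C[CH:6]=[CH2:5]>>COC(=O)[C@:9]12C(=O)O[C@H:2]([CH:3]=[CH:4]1)[CH2:5][C@@H:6]2C`.

As drawn, from left to right, this step is a Diels-Alder reaction of a 2-pyrone with an alkene.

Two bonds form, C9-C6 and C2-C5. C9-C4 and C3-C2 each drop to a single bond, C4-C3 rises to a double bond, and C6-C5 drops to a single bond. C9 ends up bonded to four carbons. The ring oxygen stays on C2.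

Note to self on the method: the saddle point and the minima on both sides were optimised at B3LYP-D3(BJ)/def2-SVP, and every other level here is a single point on those geometries. Open questions: how high is the barrier at each level, what is the reaction energy at each, and how many kcal/mol separate each single point from the geometry's own level?

The level here is B3LYP-D3(BJ)/def2-SVP in the gas phase and the kind of energy electronic energy, save where another is named; a barrier is measured from the separated molecules.

For this saddle point, the calculation finds a barrier above the separated molecules, in electronic energy at B3LYP-D3(BJ)/def2-SVP in the gas phase that comes to 13.5 kcal/mol. The first single point keeps the basis set and changes the method, giving a barrier above the separated molecules, in electronic energy at ωB97X-D/def2-SVP//B3LYP-D3(BJ)/def2-SVP in the gas phase that comes to 16.2 kcal/mol. Keeping that method and changing the basis set brings a barrier above the separated molecules, in electronic energy at ωB97X-D/6-311+G(d,p)//B3LYP-D3(BJ)/def2-SVP in the gas phase that comes to 17.8 kcal/mol. The third single point has a barrier above the separated molecules, in electronic energy at PBE0-D3(BJ)/def2-TZVP//B3LYP-D3(BJ)/def2-SVP in the gas phase that comes to 13.7 kcal/mol.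

Now the other end of the path, from the two reactants to the bicyclic product. The starting figure is a reaction energy between the separate, relaxed molecules of the two sides, in electronic energy at B3LYP-D3(BJ)/def2-SVP in the gas phase that comes to -26.9 kcal/mol. The first single point gives a reaction energy between the separate, relaxed molecules of the two sides, in electronic energy at ωB97X-D/def2-SVP//B3LYP-D3(BJ)/def2-SVP in the gas phase that comes to -35.1 kcal/mol. Next comes a reaction energy between the separate, relaxed molecules of the two sides, in electronic energy at ωB97X-D/6-311+G(d,p)//B3LYP-D3(BJ)/def2-SVP in the gas phase that comes to -31.5 kcal/mol. The third single point has a reaction energy between the separate, relaxed molecules of the two sides, in electronic energy at PBE0-D3(BJ)/def2-TZVP//B3LYP-D3(BJ)/def2-SVP in the gas phase that comes to -31.6 kcal/mol.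

Back to the barrier, with each single point set against the geometry's own level, in the same order. Going from B3LYP-D3(BJ)/def2-SVP to ωB97X-D/def2-SVP//B3LYP-D3(BJ)/def2-SVP, in electronic energy in the gas phase, raises the barrier, counted from the separated molecules, by 2.7 kcal/mol. For the second single point, going from B3LYP-D3(BJ)/def2-SVP to ωB97X-D/6-311+G(d,p)//B3LYP-D3(BJ)/def2-SVP, in electronic energy in the gas phase, raises the barrier, counted from the separated molecules, by 4.3 kcal/mol. For the third, going from B3LYP-D3(BJ)/def2-SVP to PBE0-D3(BJ)/def2-TZVP//B3LYP-D3(BJ)/def2-SVP, in electronic energy in the gas phase, moves the barrier, counted from the separated molecules, by 0.2 kcal/mol, which counts as about the same.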